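I start with the drawing: `[CH3:2][C:1]#[CH:5].[H]/N=[C:7](/C)[N:8](C)C>>C[NH:8]C.[H]/N=[C:7](/C)[CH:5]=[C:1]=[CH2:2]`. C2 is a methyl carbon, it carries H2, and it sits on C1. C1 and C5 share the triple bond, and C5 is the end carbon with its one hydrogen. In the other molecule C7 holds three groups: a methyl group, a doubly bonded nitrogen with its hydrogen, and N8. N8 carries two methyl groups.

Now I commit to the bond count. C7-C5 forms and N8-H2 forms. N8-C7 breaks and C2-H2 breaks. C2-C1 rises to a double bond. C1-C5 is triple as drawn and double in the product. So H2 passes from carbon to nitrogen, and C5 takes the place of N8 on C7. Then `CNC` leaves and `[H]/N=C(/C)C=C=C` remains.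

I trace the loop: C7, C5, C1, C2, H2, N8. At the saddle point these reacting atoms form a ring of six atoms. That saddle point and the minima on both sides were optimised at B3LYP-D3(BJ)/def2-SVP, and each other level is a single point on those geometries.

What does a change of level do to the barrier? How high is the barrier at each level? Before any number I pin this down: the level is B3LYP-D3(BJ)/def2-SVP in the gas phase and the energies are given in electronic energy, unless something else is named; a barrier is counted from the separated molecules.

I go one level at a time, and I begin with the same basis set. In electronic energy in the gas phase, the change from B3LYP-D3(BJ)/def2-SVP to B3LYP/def2-SVP//B3LYP-D3(BJ)/def2-SVP raises the barrier, counted from the separated molecules, by 9.0 kcal/mol. Then I take the level with another functional and another basis set. In electronic energy in the gas phase, the change from B3LYP-D3(BJ)/def2-SVP to M06-2X/def2-TZVP//B3LYP-D3(BJ)/def2-SVP raises the barrier, counted from the separated molecules, by 4.8 kcal/mol.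

With the shifts in hand, I write down the barriers. On the geometries optimised at B3LYP-D3(BJ)/def2-SVP, the saddle point's and those of the minima on both sides, the barrier in electronic energy above the separated molecules in the gas phase comes to 50.4 kcal/mol at B3LYP-D3(BJ)/def2-SVP, 59.5 kcal/mol at B3LYP/def2-SVP and 55.3 kcal/mol at M06-2X/def2-TZVP.

One question remains: what separates the two sides of the reaction? The calculation gives a 1.5 kcal/mol reaction energy in electronic energy between the separate, relaxed molecules of the two sides at B3LYP-D3(BJ)/def2-SVP in the gas phase. Beside it stands a 0.6 kcal/mol reaction energy in electronic energy between the separate, relaxed molecules of the two sides at B3LYP/def2-SVP//B3LYP-D3(BJ)/def2-SVP in the gas phase. Last comes a 4.1 kcal/mol reaction energy in electronic energy between the separate, relaxed molecules of the two sides at M06-2X/def2-TZVP//B3LYP-D3(BJ)/def2-SVP in the gas phase.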